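`CO[C@@:2]12[CH:9]=[CH:10][C@@H:5]([O:11][C:6]1=O)[CH:7]=[C:4]2SC>>CO[c:2]1[cH:9][cH:10][cH:5][cH:7][c:4]1SC.O=[C:6]=[O:11]`

`CS[C:4]1=[CH:7][C@@H:5]2[O:11][C:6](=O)[C@@:2]1(Cl)[CH:9]=[CH:10]2>>O=[C:6]=[O:11].CS[c:4]1[c:2](Cl)[cH:9][cH:10][cH:5][cH:7]1`

The two reactions drawn here belong to one class: read from left to right, each is a retro-Diels-Alder loss of carbon dioxide from the bicyclic adduct of a 2-pyrone and an alkyne.

The single change between the two structures is the group on C2: a methoxy group in the methoxy member, a chlorine atom in the chloro member. Everything else in the two reactants is the same. Each reactant is a bridged bicyclic lactone with three six-membered rings. Its bridgeheads are C2 and C5, and three bridges span them: C9 and C10, joined by a double bond; C4 and C7, also joined by a double bond; and the lactone unit, in which the carbonyl carbon C6 is bonded to C2 and the ring oxygen O11 to C5. A methylsulfanyl group stands on C4, the alkene carbon bonded to C2. In both members two bonds break, C2-C6 and C5-O11, and no new bond forms between atoms that were apart. O11-C6 rises to a double bond. The changed group thus sits directly on a reacting atom, C2, which loses its bond to C6. The lactone unit leaves as carbon dioxide, built from C6, O11 and the carbonyl oxygen. The six carbons C2, C9, C10, C5, C7 and C4 remain as a benzene ring that keeps both substituents on adjacent carbons.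

Electronic energy and the gas phase apply to every barrier here; which barrier is the lower is said only for gaps over 1.0 kcal/mol; the energies at both levels rest on the geometries optimised at B3LYP-D3(BJ)/def2-SVP; the two barriers have the same kind of zero: the reactant at its lowest located minimum. The barriers at B3LYP-D3(BJ)/def2-SVP are 11.4 kcal/mol for the methoxy member and 12.6 kcal/mol for the chloro member: the methoxy member has the lower barrier, by 1.2 kcal/mol. At ωB97M-V/def2-TZVP, the methoxy member has a barrier of 16.4 kcal/mol and the chloro member one of 17.5 kcal/mol: the two lie 1.1 kcal/mol apart, and the methoxy member has the lower barrier. With the change of level the methoxy member's barrier moves by +5.0 kcal/mol and the chloro member's by +4.9 kcal/mol; with its sign, as the chloro member's barrier less the methoxy member's, the gap reads +1.2 kcal/mol and then +1.1 kcal/mol: a move of 0.1 kcal/mol. For the 329 pairs counted in this class, which 247 reactions make up, a single barrier moves by a median of 4.9 kcal/mol, the gap of a pair by a median of 0.2 kcal/mol, signs left aside; eight of ten gaps stay within 0.4 kcal/mol; of the 129 pairs whose gap is called at B3LYP-D3(BJ)/def2-SVP, the order at ωB97M-V/def2-TZVP is the same in 118, the reverse in none and too close to call in 11; the class's count takes in this pair too. With a further pair of the class in view, carry the gap over from B3LYP-D3(BJ)/def2-SVP to ωB97M-V/def2-TZVP unchanged and allow 0.4 kcal/mol, which covers eight cases of ten; a single barrier is another matter: its median move, 4.9 kcal/mol, is at least twice the gap's, 0.2 kcal/mol; the 0.4 kcal/mol comes from the spread of the gaps' moves and says nothing of the error of either level. For this pair the gap's move is 0.1 kcal/mol: within the 0.4 kcal/mol that covers eight cases of ten; the methoxy member has the lower barrier at B3LYP-D3(BJ)/def2-SVP and at ωB97M-V/def2-TZVP alike: the order holds.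

How often such an estimate holds was counted on some computed cases of the class; for further cases it may hold less often.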